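Let us put the step on the board: `c1(ccc(cc1)Br)C(=O)N(C[CH:3]=[CH2:7])c1c(=O)n(CC(=O)Nc2ccc(Br)cc2)nc(C)[c:9]1>>c1(C(=O)N2C[CH:3][CH2:7][c:9]3c2c(=O)n(CC(=O)Nc2ccc(Br)cc2)nc3C)ccc(cc1)Br`. C9 is a ring carbon that bears the unpaired electron and no hydrogen. On one side of it sits the ring carbon with the methyl group, and on the other the ring carbon bonded to the amide nitrogen. That nitrogen carries the bromobenzoyl group and the allyl group, whose methylene carbon links it to C3. C3 bears one hydrogen and a double bond to C7, and C7 is the terminal methylene carbon. As drawn, the step is a six-membered ring closure by an aryl radical on an allyl group.

Comparing left with right, we see that C7-C9 forms and C7-C3 becomes single. In the product, the unpaired electron sits on C3. What do we want to know? How close do C7 and C9 stand at the saddle point, and how far has C7-C3 stretched there?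

We begin with the reactant, which has C7-C3 at 1.32 Å at the path's start. Beside that picture we set C7-C9 at 2.35 Å in the transition structure and C7-C3 at 1.34 Å at the saddle. In the closed ring we read C7-C9 at 1.51 Å at the path's product end and C7-C3 at 1.49 Å at the product end.

Now, how high is the climb, and what is the energy of the whole step? The source of the energies and geometries is the neural network potential OrbMol v2. For the energies, the scale is gas-phase electronic energy, from the minimum at the start of the path. The calculation returns a 2.2 kcal/mol barrier. For the whole step, we have a reaction energy of -40.1 kcal/mol, between the path's two minima. The barrier is that of one starting conformer. The potential approximates ωB97M-V in def2-TZVPD.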